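What did the forecaster have in hand, and what was withheld? It had the two reactants, `C[C:6](=O)[OH:4]` and `CC(N)=[C:9]=[NH:8]`, and the single product `C/C(N)=[C:9](\[NH:8][C:6](C)=O)[OH:4]`. It had the list of changing bonds as well: N8-C6 forms, C9-O4 forms, C6-O4 breaks. It had no length, no bond order and no energy from any calculation. Read off the drawings alone, the hydroxyl oxygen O4 is bonded to the acyl carbon C6 in the reactant and to C9 in the product, with its hydrogen in place on both sides. The nitrogen N8 is bonded to C6 in the product. The reacting atoms C6, O4, C9 and N8 form a ring of four atoms at the saddle point.

How would one reach a barrier from that alone? The forecaster reasoned that a small ring of this kind should be costly to build. It thought that cleaving a strong acyl carbon-oxygen bond with no help from acid or base would add to the cost. Against this, the forecaster argued that the lone pair on N8 should be a reasonable nucleophile. It reasoned that C6 could take on tetrahedral character, so that N8-C6 would be close to a slightly stretched single bond at the saddle point. The hydroxyl oxygen was pictured as caught between its two carbons, and C9-O4 was expected to be clearly longer than a normal bond. The forecaster assumed that the driving force would not be large, and it concluded that the transition state should therefore be central. Attractive contacts between the partners were expected to take something off the barrier.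

The energies are electronic energies at B3LYP-D3/TZVP in the gas phase, each side as the set optimised it, each molecule on its own: the energies and the saddle point come from the RGD1 data set, which assigned the saddle point to this reaction with a trained classifier and reports no path followed from it at a DFT level. Ours are the bond orders (Wiberg, IAO basis) and the IAO charges, at B3LYP-D3(BJ)/def2-SVP on the set's geometries.

What has to be known first is the geometry of the four-atom ring. For the new bond to nitrogen, the optimised saddle point has N8-C6 at 1.67 Å at the transition state. The forecast of 1.58 Å for N8-C6 was 0.09 Å too short, which counts as a hit. What about the oxygen and its new partner? The same structure places C9-O4 at 2.09 Å. On that distance, the forecast of 1.95 Å for C9-O4 was 0.14 Å too short, which counts as a hit. The breaking bond needs a number too, and a comparison supplies it: C6-O4 at the transition state, 1.84 Å, is shorter than C9-O4, 2.09 Å.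

Lengths do not say what share of its change each bond has made, and bond orders are the tool for that question. For the bond to nitrogen, N8-C6 has made 55% of its change in bond order at the transition state; for the breaking bond, C6-O4 has made 58% of its change in bond order. For the new bond to oxygen, C9-O4 has made 26% of its change in bond order. Side by side, C6-O4 and N8-C6 are about equally far along at the transition state, and at the transition state, N8-C6 is further along than C9-O4. The fourth edge of the ring is not drawn as changing its connection, and the analysis assigns it a bond order of 1.61 for N8-C9 at the transition state. How even is the whole set? The computed measure is a synchronicity of 0.78 at the transition state. Where does the saddle point stand between the two sides? As a single figure, on average the three forming and breaking bonds stand at 47% of their change in bond order at the transition state. Regarding its position: the blind forecast that the transition state would be central holds: this is a central transition state.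

Only the energies remain to be asked for. Between reactants and product the calculation finds a -32.5 kcal/mol reaction energy. At this level, the driving force is larger than the forecaster assumed. For the way back there is a reverse barrier of 69.5 kcal/mol above the product. How high is the forward climb? The answer is a barrier above the separate reactants that comes to 37.1 kcal/mol. The blind forecast of 40.0 kcal/mol for the barrier was 2.9 kcal/mol too high. A second calculation, at the more reliable ωB97M-V/def2-TZVP//B3LYP-D3(BJ)/def2-SVP and with each molecule at its lowest located minimum, gives this step a forward barrier of 45.5 kcal/mol.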